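What changes in this step, bond by bond, and how high is its barrier?

Start from the drawing, `C[C:5](=[CH:3][CH-:2][N+:4](c1cccc(F)c1)=[CH2:1])[CH3:6]>>C[C:5](/[CH:3]=[CH:2]\[N:4](c1cccc(F)c1)[CH3:1])=[CH2:6]`, where the methylene carbon C1 is double-bonded to N4 and the methyl carbon C6, carrying H6, stands on C5.

The step drawn here, read from left to right, is a [1,6] shift of hydrogen from a methyl group, cis to the dipole on the far carbon of the vinyl group, to the methylene end of a vinyl azomethine ylide, giving an N-methyl-1-aminodiene.

N4 carries the positive formal charge and a meta-fluorophenyl group. Its third neighbour, C2, carries the negative formal charge and one hydrogen. C2 is bonded to C3, a carbon with one hydrogen, and C3 is double-bonded to C5. Besides C6, C5 bears a second methyl group. The two carbons that exchange H6 are the ends of the chain C1, N4, C2, C3, C5, C6.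

The H6-C6 bond breaks and the H6-C1 bond forms. C6-C5 rises to a double bond, C5-C3 drops to a single bond, C3-C2 rises to a double bond, and N4-C1 drops to a single bond. The product bears no formal charge: N4 is an amine nitrogen with C1 as its methyl group, C6 is a methylene end on C5, and the new C3-C2 double bond is drawn cis.

The two barriers told here count from the reactant at its lowest located minimum; in this class one molecule passes through the saddle point; all at B3LYP-D3(BJ)/def2-SVP in the gas phase, the geometries and harmonic frequencies too. At absolute zero the vibrations still hold energy, the zero-point energy; its change up to the saddle point corrects the electronic barrier. With zero-point energy the barrier of this step reads 2.6 kcal/mol, in electronic energy 3.9 kcal/mol: they differ by the correction, -1.3 kcal/mol. Among 127 steps of this class the correction runs from -2.1 kcal/mol to -1.2 kcal/mol in four cases of five, with -1.6 kcal/mol as its median; the step told here lies inside that range. A margin of 0.5 kcal/mol around the electronic barrier less 1.6 kcal/mol took in at least four in five of these steps: keep it for a further step. Applied here the rule yields 2.3 kcal/mol, the calculation 2.6 kcal/mol; that leaves 0.3 kcal/mol, which is inside the margin.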